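Notes to self, fragmentation of the amino ester. Start at the reactant end, everything still bonded as drawn: `CO[C:4](=[O:9])[CH2:8][NH2:2]`. The ester carbon C4 carries the methoxy group, the carbonyl oxygen O9 and the methylene carbon C8. C8 carries the amino nitrogen N2, and H2 is one of the hydrogens on N2. The whole change is `CO[C:4](=[O:9])[CH2:8][NH2:2]>>C[O+]=[C-:4][OH:9].[NH:2]=[CH2:8]`, giving two fragments, `C[O+]=[C-]O` and `C=N`.

Bookkeeping from the drawings. O9-H2 forms. C4-C8 breaks. N2-H2 breaks. In the drawn products C4-O9 drops to a single bond and C8-N2 rises to a double bond, as does the bond from C4 to the methoxy oxygen. Counting round the reacting atoms, H2, N2, C8, C4, O9 and back to H2, gives a ring of five atoms at the transition state. So the hydrogen goes across the ring from nitrogen to oxygen while the carbon skeleton splits on the other side of the ring.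

Questions to carry along the path. How does the hydrogen hand-over run: do its two bonds change as a pair or one after the other? Where on the path does the transition state lie? How high is the climb?

Conventions, so I do not mix things up when rereading: by bond order is meant the Wiberg bond order in the IAO basis, by charge the IAO charge. For the energies, barriers are counted from the minimum at the reactant end of the path; unless something else is named they are given in electronic energy, in the gas phase, at B3LYP-D3(BJ)/def2-SVP.

Walking the path now. Things to look at near the start of the stretch are the distance from H2 to O9 across the ring and the length of the carbon-carbon bond that is to split. At this level, 2% into the stretch of the path in which the bonds change, the energy at B3LYP-D3(BJ)/def2-SVP stands at 21.1 kcal/mol; O9-H2 is 2.13 Å long (bond order 0.02), C4-C8 is 1.73 Å long (0.86), N2-H2 is 1.03 Å long (0.89).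

Next stop is the middle of the stretch. Same three bonds, same things to check: where H2 stands between its two partners, and what remains between the two carbons. The calculation gives that 50% into that stretch the energy stands at 53.2 kcal/mol; O9-H2 is 1.71 Å long (bond order 0.10), C4-C8 is 2.20 Å long (0.57), N2-H2 is 1.05 Å long (0.80).

Compare the two sets of lengths and bond orders yourself when revising; that is the useful part of these notes.

Now the position of the top. At this level the transition state comes at 75% of the stretch of the path in which the bonds change, and the transition state is late.

How high is it? The calculation gives a 67.3 kcal/mol barrier in electronic energy above the minimum at the reactant end of the path at B3LYP-D3(BJ)/def2-SVP in the gas phase, and beside it a 69.7 kcal/mol barrier in electronic energy above the minimum at the reactant end of the path at ωB97M-V/def2-TZVP//B3LYP-D3(BJ)/def2-SVP in the gas phase.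

That leaves the question on the hydrogen hand-over. What do its two bonds do relative to each other? At this level of theory, along the path N2-H2 and O9-H2 change together.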